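`COC(=O)[C:6]#[N+:7][O-:1].FC(F)(F)[N:4]=[CH2:2]`

Two bonds have to be made in this step, C6-N4 and O1-C2, and you can read them straight off the reaction as drawn: `COC(=O)[C:6]#[N+:7][O-:1].FC(F)(F)[N:4]=[CH2:2]>>COC(=O)[C:6]1=[N:7][O:1][CH2:2][N:4]1C(F)(F)F`. Does anything have to break? Nothing comes apart outright. C6-N7 is drawn triple on the left and double on the right, and N4-C2 drops to a single bond. As drawn, from left to right, this step is a 1,3-dipolar cycloaddition of a nitrile oxide to an imine. Partner A is `COC(=O)[C:6]#[N+:7][O-:1]`, which bears O1, C6 and N7, and partner B is `[CH2:2]=[N:4]C(F)(F)F`, which bears C2 and N4.

Now look at what the reacting atoms carry. C6 bears the ester group, N4 bears the trifluoromethyl group, and C2 is a methylene end. The product holds a ring of five atoms: C6, N7, O1, C2 and N4. So what is open? How long are the new bonds at the saddle point, how far have the bond orders moved there, and how high is the barrier?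

Take the geometry. The optimised transition state has C6-N4 at 2.07 Å and O1-C2 at 2.26 Å at the transition state. Compare a C6-N4 distance of 1.42 Å at the product end of the path and an O1-C2 distance of 1.44 Å. What does the motion across the saddle look like? The structure has a single imaginary frequency of 350i cm-1. In that mode, C6-N4 makes up 64% of the stretching of the two forming bonds in the imaginary mode.

Next, a word on the measures you need: the bond orders are of Wiberg's kind, in the IAO basis and the charges are IAO charges. How far has each new bond come? At the saddle point you find a bond order of 0.31 for C6-N4 at the transition state and a bond order of 0.24 for O1-C2. And the bonds that were there from the start? Here you read a bond order of 2.07 for C6-N7, a bond order of 1.66 for N4-C2 and a bond order of 1.42 for N7-O1. On average the two forming bonds stand at 27% of their change in bond order. Where, then, does the saddle point lie along the path? The transition state is early, and along the path the bonds change in one stage.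

Now the energies: unless the sentence names something else, read every energy as free energy (low modes after Grimme, 1 M) at B3LYP-D3(BJ)/def2-SVP in the gas phase and every barrier as measured from the separated molecules. How high is the step? The calculation gives a barrier of 19.1 kcal/mol above the separated molecules, in free energy (low modes after Grimme, 1 M) at B3LYP-D3(BJ)/def2-SVP in the gas phase. What does it cost to bend each partner into shape, and what comes back once they interact? The 19.2 kcal/mol of electronic energy to distort partner A, the 2.7 kcal/mol of electronic energy to distort partner B and the electronic interaction energy of -14.9 kcal/mol between them add up to the barrier of 7.0 kcal/mol in electronic energy above the separated molecules at B3LYP-D3(BJ)/def2-SVP in the gas phase.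

Which partner gives electrons to the other? At the saddle point the structure carries a net charge of -0.01 e on partner A at the transition state and a net charge of 0.01 e on partner B at the transition state. Turn to the frontier orbitals of the two separate partners, and the gap from the HOMO of partner B to the LUMO of partner A, 6.5 eV, is larger than the gap from the HOMO of partner A to the LUMO of partner B, 6.0 eV.

And where does the step end? The path closes with a reaction energy that comes to -22.1 kcal/mol between the separate, relaxed molecules of the two sides, in free energy (low modes after Grimme, 1 M) at B3LYP-D3(BJ)/def2-SVP in the gas phase.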